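I start with the drawing, `O=[N+]([O-])c1ccc([N+:9]([CH-:7][CH:5]=[CH2:1])=[CH2:3])cc1>>O=[N+]([O-])c1ccc([N:9]2[CH:7]=[CH:5][CH2:1][CH2:3]2)cc1`. N9 carries an aryl ring with a nitro group para to it. N9 also carries a double bond to the methylene C3 and a single bond to C7. N9 bears the plus charge and C7 the minus charge. C7 has one hydrogen and the vinyl group C5 and C1, with C1 as the methylene end.

The step drawn here, read from left to right, is a 1,5-electrocyclisation of a C-vinyl azomethine ylide.

Now I read off what must change. C3-C1 forms. C7-C5 rises to a double bond. N9-C3 drops to a single bond. C5-C1 drops to a single bond. The product as drawn has a five-membered ring with the aryl ring on its nitrogen, and the formal charges are gone. One bond forms, and it joins the two methylene ends.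

What stays open? How high is the barrier of this step? Which energy do I mean when I say barrier? From which point do I count it? Where does the step end up?

The level is ωB97M-V/def2-TZVP//B3LYP-D3(BJ)/def2-SVP in the gas phase and the energies are given in electronic energy, unless something else is named; a barrier is counted from the reactant at its lowest located minimum. I take that convention as my base. The calculation finds a barrier in electronic energy above the reactant at its lowest located minimum at ωB97M-V/def2-TZVP//B3LYP-D3(BJ)/def2-SVP in the gas phase that comes to 6.8 kcal/mol.

That is one number for one saddle point. I now go through the kinds of energy in turn, and the saddle point stays the same.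

Next I write down a barrier in electronic energy with zero-point energy above the reactant at its lowest located minimum at ωB97M-V/def2-TZVP//B3LYP-D3(BJ)/def2-SVP in the gas phase that comes to 7.1 kcal/mol.

The enthalpy of activation is the difference in enthalpy between the saddle point and the reactant, which includes zero-point and thermal energy and the pressure-volume term. For this step the computed value is a barrier in enthalpy above the reactant at its lowest located minimum at ωB97M-V/def2-TZVP//B3LYP-D3(BJ)/def2-SVP in the gas phase that comes to 6.5 kcal/mol.

Two further choices remain to go through. I begin with a barrier in free energy (harmonic, 1 atm) above the reactant at its lowest located minimum at ωB97M-V/def2-TZVP//B3LYP-D3(BJ)/def2-SVP in the gas phase that comes to 8.0 kcal/mol.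

Then I note a barrier in free energy (low modes after Grimme, 1 atm) above the reactant at its lowest located minimum at ωB97M-V/def2-TZVP//B3LYP-D3(BJ)/def2-SVP in the gas phase that comes to 7.8 kcal/mol.

One more switch remains. Staying with harmonic modes, I write a barrier in free energy (harmonic, 1 M) above the reactant at its lowest located minimum at ωB97M-V/def2-TZVP//B3LYP-D3(BJ)/def2-SVP in the gas phase that comes to 8.0 kcal/mol. With the Grimme treatment I write a barrier in free energy (low modes after Grimme, 1 M) above the reactant at its lowest located minimum at ωB97M-V/def2-TZVP//B3LYP-D3(BJ)/def2-SVP in the gas phase that comes to 7.8 kcal/mol.

Now the zero itself. From where is the barrier counted? This is one molecule, with no second partner to count from. The path has a minimum at its reactant end, and that is a starting point of its own. The calculation places the saddle point at a barrier in electronic energy above the minimum at the reactant end of the path at ωB97M-V/def2-TZVP//B3LYP-D3(BJ)/def2-SVP in the gas phase that comes to 7.6 kcal/mol.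

Where does the step lead? It ends at the ring.

The step has a reaction energy in electronic energy between the minima at the two ends of the path at ωB97M-V/def2-TZVP//B3LYP-D3(BJ)/def2-SVP in the gas phase that comes to -52.2 kcal/mol.

The same step has a reaction energy in electronic energy between the minima at the two ends of the path at B3LYP-D3(BJ)/def2-SVP in the gas phase that comes to -47.8 kcal/mol.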